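The forecaster could see the structures of the two molecules and the bonds that change; it could see no number from any calculation. The step as drawn is `N#CC[CH:7]=[CH2:10].O=[N+]([O-])c1ccc([C:8](=[O:3])[O:9][OH:2])cc1>>N#CC[C@H:7]1[CH2:10][O:2]1.O=[N+]([O-])c1ccc([C:8]([OH:3])=[O:9])cc1`.

As drawn, from left to right, this step is an epoxidation of an alkene by a peracid (the Prilezhaev reaction).

Partner A is `[CH2:10]=[CH:7]CC#N`, which bears C7 and C10, and partner B is `[O:3]=[C:8]([O:9][OH:2])c1ccc([N+](=O)[O-])cc1`, which bears O2, O3, H2, C8 and O9.

What do the drawings demand? O2 leaves O9 and ends up bonded to both C7 and C10, so C10-O2 and C7-O2 form and O2-O9 breaks. H2 moves from O2 to O3, so O2-H2 breaks and H2-O3 forms. The products as drawn are `N#CC[C@H:7]1[CH2:10][O:2]1` and `[O:9]=[C:8]([OH:3])c1ccc([N+](=O)[O-])cc1`. A nitro group sits on the ring of partner B, opposite C8, and a cyano group stands on the carbon next to C7.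

How high should the climb be? The forecaster reasoned that the nitro group should pull electron density away and weaken O2-O9. It reasoned that partner B should therefore be a better oxygen donor and that the barrier should come down. The forecaster thought that the cyano group should make partner A a poorer nucleophile. The forecaster concluded that the two effects would partly cancel. The forecaster inferred a figure for the barrier from that balance.

How far should the two breaking bonds have moved at the saddle point? The forecaster reasoned that the stretching of O2-O9 and the approach of O2 to C7 and C10 should run ahead of the hydrogen shift. The forecaster pictured O2-O9 as stretched but unbroken at the transition state. It expected H2 to be still essentially bonded to O2, with O2-H2 lengthened only slightly.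

What look should the transition state have as a whole? The forecaster reasoned that the forming carbon-oxygen bonds should still be long and that the proton should have hardly moved. It concluded that the transition state should resemble the reactants and be early.

How high is the climb in the calculation? Unless something else is named, barriers are counted from the complex of the two partners and given in electronic energy, in the gas phase, at ωB97M-V/def2-TZVP//B3LYP-D3(BJ)/def2-SVP. The calculation offers, to begin with, a 13.9 kcal/mol barrier in electronic energy above the separated molecules at B3LYP-D3(BJ)/def2-SVP in the gas phase. The climb out of the complex comes to a 28.4 kcal/mol barrier in electronic energy above the complex of the two partners at ωB97M-V/def2-TZVP//B3LYP-D3(BJ)/def2-SVP in the gas phase. The blind forecast of 17.0 kcal/mol for the barrier in electronic energy above the complex of the two partners at ωB97M-V/def2-TZVP//B3LYP-D3(BJ)/def2-SVP in the gas phase lies 11.4 kcal/mol under the calculated value.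

How far has the oxygen-oxygen bond stretched? The stretch runs from O2-O9 measuring 1.42 Å at the reactant end of the path to O2-O9 measuring 1.83 Å at the transition state. The forecast of 1.88 Å for O2-O9 is 0.05 Å longer than the calculated value and counts as a hit.

And the bond from O2 to its hydrogen? The path opens with O2-H2 measuring 0.99 Å at the reactant end of the path and moves on to O2-H2 measuring 1.02 Å at the transition state. The forecast of 1.03 Å for O2-H2 is 0.01 Å longer than the calculated value and counts as a hit.

What of the remaining contacts? On the carbon side, C10-O2 at the transition state, 2.12 Å, is longer than C7-O2, 2.01 Å. H2 and O3 stand apart with H2-O3 measuring 1.59 Å at the transition state, set beside H2-O3 measuring 0.99 Å at the product end of the path.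

What does it take to bring the partners into that geometry? The electronic distortion energy of partner B at B3LYP-D3(BJ)/def2-SVP in the gas phase, 27.8 kcal/mol, is larger than that of partner A, 2.3 kcal/mol. Set against that stands an electronic interaction energy of -16.1 kcal/mol between the two distorted partners at the transition state at B3LYP-D3(BJ)/def2-SVP in the gas phase.

Which pairing of frontier orbitals lies nearer? Of the two, the gap from the HOMO of partner A to the LUMO of partner B at B3LYP-D3(BJ)/def2-SVP, 4.6 eV, is smaller than the gap from the HOMO of partner B to the LUMO of partner A at B3LYP-D3(BJ)/def2-SVP, 7.6 eV.

Where does the path end? The step closes on a reaction energy that comes to -56.4 kcal/mol in electronic energy between the minima at the two ends of the path at ωB97M-V/def2-TZVP//B3LYP-D3(BJ)/def2-SVP in the gas phase.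

How far have the bonds come at the saddle point? By bond order is meant the Wiberg bond order in the IAO basis, by charge the IAO charge, at B3LYP-D3(BJ)/def2-SVP. The path runs in one stage. On the carbon side, the bond order of C10-O2 at the transition state, 0.31, and that of C7-O2, 0.33, are about the same. At the oxygen that travels, the bond order of O2-H2 at the transition state, 0.70, is larger than that of O2-O9, 0.52. The charge on the departing oxygen runs from -0.15 e on O9 at the reactant end of the path to -0.34 e on O9 at the transition state. On the alkene carbon the charge runs from -0.11 e on C7 at the reactant end of the path to 0.00 e on C7 at the transition state. For the two carbon-oxygen bonds, C10-O2 has covered 33% of the way to its product bond order and C7-O2 has covered 35% of the way to its product bond order. O2-O9 has covered 47% of the way to its product bond order, while O2-H2 has covered 13% of the way to its product bond order. H2-O3 has covered 17% of the way to its product bond order. On average the several forming and breaking bonds stand at 29% of their change in bond order. The blind forecast that the transition state would be early holds: the saddle point is early.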